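`FC(F)[C:8]#[N+:2][S-:1].C[C:9](C)=[CH:4]c1ncco1>>C[C:9]1(C)[C:8](C(F)F)=[N:2][S:1][C@@H:4]1c1ncco1`

`[CH:8]#[N+:2][S-:1].C[C:9](C)=[CH:4]c1ncco1>>C[C:9]1(C)[CH:8]=[N:2][S:1][C@@H:4]1c1ncco1`

Read from left to right, both reactions drawn here are of one class: each is a 1,3-dipolar cycloaddition of a nitrile sulfide to an alkene.

The single change between the two structures stands on C8: the difluoromethyl member has a difluoromethyl group there, and the hydrogen member has a hydrogen atom. C8 is one of the reacting atoms, and the group is bonded directly to it. The rest of the drawing is the same in the two reactions. One partner is the nitrile sulfide, a chain of three atoms: C8 is triple-bonded to N2, which carries the formal plus charge, and S1 at the other end carries the formal minus charge. The other partner is an alkene with its double bond between C9 and C4. C9 carries two methyl groups; C4 carries one hydrogen and an oxazole ring, attached through the ring carbon between nitrogen and oxygen.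

Two bonds form: C8-C9 and S1-C4. Nothing breaks outright as drawn: C9-C4 drops to a single bond, and C8-N2 goes from triple to double. The formal charges are gone in the products. Each product holds a five-membered ring with sulfur and nitrogen bonded to each other. Going round it, S1 is bonded to N2, N2 to C8, C8 to C9, C9 to C4, and C4 back to S1. The two methyl groups stay on C9, the group of each member stays on C8 outside the ring, and the oxazole ring stays on C4, untouched.

The level B3LYP-D3(BJ)/def2-SVP and the gas phase hold for every barrier here; at 1.0 kcal/mol or less a gap counts as too close to call; both kinds of energy are asked on one set of geometries, optimised at B3LYP-D3(BJ)/def2-SVP, with the harmonic frequencies from there; for either member a barrier is the height above the separated molecules; 298.15 K and 1 atm, ideal gas, are the conditions of the free energies; two freely moving molecules have become one body at the saddle point, which trades translation and rotation for vibration, and the free energy counts this trade where the electronic energy does not.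

In electronic energy the calculation gives 2.0 kcal/mol for the difluoromethyl member and 5.7 kcal/mol for the hydrogen member: the difluoromethyl member has the lower one, by 3.7 kcal/mol.

In free energy, the difluoromethyl member has a barrier of 17.1 kcal/mol and the hydrogen member one of 18.2 kcal/mol; between the two lies a gap of 1.1 kcal/mol, the difluoromethyl member being the lower.

The barriers move by +15.1 kcal/mol for the difluoromethyl member and by +12.5 kcal/mol for the hydrogen member between electronic energy and free energy: the gap (the hydrogen member's barrier less the difluoromethyl member's) goes from +3.7 kcal/mol to +1.1 kcal/mol and so moves by 2.6 kcal/mol.

Over 522 counted pairs, made of 364 reactions of this class, the median size of a barrier's move is 13.0 kcal/mol, that of a gap's move 0.5 kcal/mol; 1.0 kcal/mol or less holds for eight of ten gaps; among the 284 pairs with a called gap in electronic energy the order is the same in free energy for 229, the other way round for 1 and too close to call for 54; this pair is one of those counted.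

Turning to a further pair of the class, the estimate of the gap in free energy is the gap in electronic energy, to within 1.0 kcal/mol in eight cases of ten; a single barrier is another matter: its median move, 13.0 kcal/mol, is at least twice the gap's, 0.5 kcal/mol; these numbers leave aside how near the harmonic treatment comes to the truth.

The gap of this pair moves by 2.6 kcal/mol, which lies beyond the 1.0 kcal/mol of eight in ten; the difluoromethyl member has the lower barrier in electronic energy and in free energy alike: the order holds.

How often such an estimate holds was counted on some computed cases of the class; for further cases it may hold less often.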